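The bonds to be made in `N#Cc1ccc(C(=O)Nc2ccc(F)c([C@@]3([C:7]#[CH:1])N=C(N)O[C@@H]4C[C@@H]43)c2)nc1.COc1ccc([N:3]=[N+:8]=[N-:4])cc1>>COc1ccc(-[n:3]2[cH:1][c:7]([C@]3(c4cc(NC(=O)c5ccc(C#N)cn5)ccc4F)N=C(N)O[C@@H]4C[C@@H]43)[n:4][n:8]2)cc1` are C1-N3 and C7-N4. Read left to right, the step is a cycloaddition of an azide to a terminal alkyne that gives the 1,4-triazole. In the drawing, no bond is broken outright: C1-C7 and the azide bonds N3-N8 and N8-N4 all stay in the product as members of the new ring. C1 is the terminal alkyne carbon and bears one hydrogen. C7 bears the quaternary ring carbon, which also holds the fluorinated aryl ring. N3 is the azide nitrogen attached to the methoxy-substituted benzene ring, N4 is the terminal azide nitrogen, and N8 stands between them. How close do the reacting atoms come at the transition state, and does one new contact differ from the other? How much bonding do the alkyne and azide units retain there? Which partner gives electrons? How large is the barrier, and where does the step finish? The energies and structures come from OrbMol v2 (a neural network potential). The potential imitates ωB97M-V/def2-TZVPD. Energies and geometries both carry a correction from a small network taught on like steps at the potential's target DFT level.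

Of the two new contacts, C1-N3 in the transition structure, 2.16 Å, and C7-N4, 2.16 Å, are about the same. For what comes next, GFN2-xTB yielded charges and Wiberg bond orders. The new bonds show C1-N3 with a bond order of 0.23 in the transition structure and C7-N4 with a bond order of 0.26. The alkyne unit has C1-C7 with a bond order of 2.60. The azide unit has N3-N8 with a bond order of 1.44 and N8-N4 with a bond order of 2.08. As for the flow of charge, the substrate has given up electron density at the saddle point, and the anisyl azide has taken up electron density at the saddle point. The new ring has C1-N3 at 1.35 Å at the product end and C7-N4 measuring 1.36 Å at the end of the path.

The energies remain. Here energies are gas-phase electronic energy, measured from the complex of the two partners. This step has a 25.6 kcal/mol barrier. It closes with a -71.1 kcal/mol reaction energy, from one end of the path to the other. One conformer and arrangement of the partners was followed, and a lower one may exist.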